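`FC(F)(F)c1ccc([C@H:3]([CH:6]=[CH2:8])[S:4][C:7]#[N:5])cc1>>FC(F)(F)c1ccc(/[CH:3]=[CH:6]/[CH2:8][N:5]=[C:7]=[S:4])cc1`

`C1CCC([C@@H:3]([CH:6]=[CH2:8])[S:4][C:7]#[N:5])C1>>C1CCC(/[CH:3]=[CH:6]/[CH2:8][N:5]=[C:7]=[S:4])C1`

Read from left to right, both reactions drawn here are of one class: each is a [3,3]-sigmatropic rearrangement of an allylic cyanate or thiocyanate to an isocyanate or isothiocyanate.

One thing differs between the two structures: the group on C3. In the 4-(trifluoromethyl)phenyl member it is a benzene ring bonded to C3 through one ring carbon, with a trifluoromethyl group on the ring carbon opposite that one. In the cyclopentyl member it is a saturated five-membered carbon ring, also bonded to C3 through one ring carbon. The rest of the drawing is shared. Each reactant is an allylic thiocyanate: C3 carries one hydrogen, the varied group, the sulfur S4 and a vinyl unit made of C6 and C8. S4 is bonded to C7, and C7 is joined to N5 by a triple bond. The reacting atoms C3, S4, C7, N5, C8 and C6 form a ring of six atoms at the transition state. In both reactions, N5-C8 forms and S4-C3 breaks. In the same step, C3-C6 rises to a double bond, C6-C8 drops to a single bond and C7-S4 rises to a double bond, while N5-C7 is drawn triple in the reactant and double in the product. The varied group stands directly on a reacting atom, at one end of the bond that breaks. Each product is an allylic isothiocyanate: C8 is a methylene carbon bonded to N5, C7 has double bonds to N5 and S4, and C3 is an alkene carbon with the varied group drawn trans to C8.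

Two barriers that lie 1.0 kcal/mol or less apart count as too close to call; every barrier below is an electronic energy in the gas phase; a barrier means, for both members, the height above the reactant at its lowest located minimum; one set of geometries, from B3LYP-D3(BJ)/def2-SVP, serves both levels.

At B3LYP-D3(BJ)/def2-SVP the calculation gives 12.3 kcal/mol for the 4-(trifluoromethyl)phenyl member and 16.3 kcal/mol for the cyclopentyl member, a gap of 4.0 kcal/mol with the 4-(trifluoromethyl)phenyl member as the lower.

At ωB97M-V/def2-TZVP one finds a barrier of 22.7 kcal/mol for the 4-(trifluoromethyl)phenyl member and of 24.8 kcal/mol for the cyclopentyl member: the two lie 2.1 kcal/mol apart, and the 4-(trifluoromethyl)phenyl member has the lower barrier.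

Between B3LYP-D3(BJ)/def2-SVP and ωB97M-V/def2-TZVP the two barriers move by +10.4 kcal/mol (the 4-(trifluoromethyl)phenyl member) and +8.5 kcal/mol (the cyclopentyl member); taken as the cyclopentyl member's barrier less the 4-(trifluoromethyl)phenyl member's, the gap is +4.0 kcal/mol at B3LYP-D3(BJ)/def2-SVP and +2.1 kcal/mol at ωB97M-V/def2-TZVP, a move of 1.9 kcal/mol.

Taking the counted pairs of the class together, 206 pairs of 148 reactions, a gap moves by 0.7 kcal/mol in the median where a barrier moves by 5.0 kcal/mol (sizes alone), and by 1.5 kcal/mol or less in eight pairs of ten; of the 141 pairs whose gap is called at B3LYP-D3(BJ)/def2-SVP, the order is kept at ωB97M-V/def2-TZVP by 126, turned round by none and too close to call for 15; this pair is among those counted.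

As for a further pair of this class, carry the gap over from B3LYP-D3(BJ)/def2-SVP to ωB97M-V/def2-TZVP unchanged and allow 1.5 kcal/mol, which covers eight cases of ten; a single barrier is another matter: its median move, 5.0 kcal/mol, is at least twice the gap's, 0.7 kcal/mol; the 1.5 kcal/mol comes from the spread of the gaps' moves and holds nothing of the error of either level.

With 1.9 kcal/mol, the move of this pair's gap lies beyond the 1.5 kcal/mol that eight of ten keep; the 4-(trifluoromethyl)phenyl member has the lower barrier at B3LYP-D3(BJ)/def2-SVP and at ωB97M-V/def2-TZVP alike: the order holds.

How often such an estimate holds was counted on some computed cases of the class; for further cases it may hold less often.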